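`[RhH2+:7]<-1(<-[CH2:2]=[CH:1]1[C@H]([C@H](O)CNC[C@@H]([OH:8])[C@@H](C=C)O)O)(<-[P:5](C)(C)C)(<-[OH:4]C)<-[P:6](C)(C)C`

The organic partner is a chain of carbons bearing hydroxyl groups, with a secondary amine at its centre and a vinyl group at each end, and the vinyl end C1-C2 sits side-on on Rh7. C1 carries the rest of the chain, and C2 is the terminal carbon. The other vinyl end stays free. The step is drawn here: `[RhH2+:7]<-1(<-[CH2:2]=[CH:1]1[C@H]([C@H](O)CNC[C@@H]([OH:8])[C@@H](C=C)O)O)(<-[P:5](C)(C)C)(<-[OH:4]C)<-[P:6](C)(C)C>>[RhH+:7](<-[P:5](C)(C)C)(<-[P:6](C)(C)C)(<-[OH:4]C)[C@H:1]([CH3:2])[C@H]([C@H](O)CNC[C@@H]([OH:8])[C@H](O)C=C)O`. The step is a hydride shift from a cationic rhodium dihydride to the end carbon of a bound alkene. At the start Rh7 holds two trimethylphosphine ligands and methanol, and H7 shares the metal with another hydride. The origin of the energies and structures is OrbMol v2, which is a neural network potential. The whole holds one positive charge, and no counterion was included. At the start the alkene is already lined up with the bond from Rh7 to H7. The change to be judged is this: C2-H7 forms, and Rh7-H7 and Rh7-C2 pass into an agostic contact.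

The forecaster saw the drawing, the type of step and a note on the start, and no number. The forecaster took the metal for a cationic centre whose hydrides made H7 strongly hydridic, and noted that H7 lay cis to an alkene the positive metal had already polarised. The donating phosphines, it reasoned, kept rhodium electron-rich enough to support the arrangement of the shift, while methanol stayed bound and did little beyond tuning the charge. It sent H7 to the terminal carbon C2 and left the more substituted C1 on rhodium as a secondary alkyl, a direction it judged slightly disfavoured by the branched chain staying near the phosphines, though the oxygen on the neighbouring carbon strengthened the rhodium-carbon bond somewhat. It argued that hydrogen moved easily, its spherical orbital bonding in many directions, and it therefore took the barrier to be small and the saddle to be fairly early to intermediate, with Rh7-H7 stretched only modestly. The product, it reasoned, lost the side-on donation of the alkene and the hydride bond, gained a carbon-hydrogen bond and an alkyl bond, and left an open site on a cation. An agostic contact from the new methyl group, or a chain hydroxyl such as O8 after relaxation, was to fill that site in part, and together these made the step mildly downhill in its estimate.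

The calculation comes next, energies leading. OrbMol v2 was fitted to ωB97M-V/def2-TZVPD, and a small network trained at that level on like steps corrected the electronic energies. Electronic energies include no zero-point energy, while a hydrogen moves in this step. Gas-phase electronic energy is meant, counted from the starting form. The step crosses a 2.1 kcal/mol barrier. The path was followed from one initial conformer. For the barrier the forecast came to 7.0 kcal/mol, 4.9 kcal/mol too high. The end lies 4.3 kcal/mol below the start, which leaves 6.4 kcal/mol for the reverse step. The guess for the end minus the start, -4.0 kcal/mol, lay 0.3 kcal/mol too high. One barrier of the step, forward or back, is near the error of the method.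

The geometry follows H7 along the path. Rh7-H7 goes from 1.57 Å through 1.62 Å at the top to 1.87 Å. The guess of 1.70 Å for Rh7-H7 at the transition state proved 0.08 Å too long. The saddle-point length of C2-H7 is left out, as the method fixes it less well. C2-H7 is 1.18 Å at the finish, and Rh7-C2 is 2.25 Å at the outset, 2.24 Å at the top and 2.33 Å at the finish. It is not drawn, but at the end H7 and C2 are still held by Rh7, an agostic contact. At the top the angle Rh7-H7-C2 comes to about 90°; it is 76° at the outset and 97° at the finish. C1-C2 reads 1.42 Å at the top, against 1.38 Å at the outset and 1.50 Å at the finish, and at the top Rh7-C1 is 2.13 Å, at the finish 2.04 Å. Rh7-P5 goes from 2.38 Å at the outset to 2.33 Å at the top and to 2.23 Å at the finish, while Rh7-P6 stands at 2.31 Å at the top, against 2.28 Å at the outset and 2.37 Å at the finish. H4 belongs to methanol and O8 to the chain: the distance H4···O8 runs from 1.9 Å through 1.9 Å at the top to 1.8 Å. Forms with the ligands rearranged were not computed.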